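The step `C[C:3]#[N+:6][CH-:4]/[C:8](C1CC1)=[N:5]/C>>C[c:3]1[n:6][cH:4][c:8](C2CC2)[n:5]1C` starts from an open chain of five heavy atoms. C3 carries a methyl group and is triple-bonded to N6, which bears the formal positive charge. N6 is joined to C4, which bears one hydrogen and the formal negative charge. C4 is joined to C8, which carries the cyclopropyl group and is double-bonded to N5, and N5 carries a methyl group. Both ends of the new bond therefore carry a methyl group. One bond forms, C3-N5. In the product as drawn, C8-N5 drops to a single bond, C4-C8 rises to a double bond, and C3-N6 goes from a triple to a double bond. The formal charges on N6 and C4 are gone in the product, which holds a five-membered ring with two nitrogen atoms. The step drawn here, read from left to right, is a ring closure of a C-imidoyl nitrile ylide to an imidazole.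

How high is the saddle point on the way to the new C3-N5 bond? What number stands for that height once zero-point energy, enthalpy and free energy come in? And how far down does the path end? Every answer needs a stated convention. What follows is electronic energy at ωB97M-V/def2-TZVP on geometries from B3LYP-D3(BJ)/def2-SVP in the gas phase wherever nothing else is named, with each barrier counted from the reactant at its lowest located minimum. On that footing the calculation finds a 0.9 kcal/mol barrier in electronic energy above the reactant at its lowest located minimum at ωB97M-V/def2-TZVP//B3LYP-D3(BJ)/def2-SVP in the gas phase.

The next term is the zero-point energy, and with it the step has a 0.8 kcal/mol barrier in electronic energy with zero-point energy above the reactant at its lowest located minimum at ωB97M-V/def2-TZVP//B3LYP-D3(BJ)/def2-SVP in the gas phase. The thermal correction then brings a 0.3 kcal/mol barrier in enthalpy above the reactant at its lowest located minimum at ωB97M-V/def2-TZVP//B3LYP-D3(BJ)/def2-SVP in the gas phase. The free energy of activation is the difference in Gibbs free energy between the transition state and the reactant, the quantity that enters a rate through transition-state theory. Its harmonic form comes to a 1.4 kcal/mol barrier in free energy (harmonic, 1 atm) above the reactant at its lowest located minimum at ωB97M-V/def2-TZVP//B3LYP-D3(BJ)/def2-SVP in the gas phase. The treatment of the low modes offers another entry, a 1.2 kcal/mol barrier in free energy (low modes after Grimme, 1 atm) above the reactant at its lowest located minimum at ωB97M-V/def2-TZVP//B3LYP-D3(BJ)/def2-SVP in the gas phase. A change of standard state completes the series. The harmonic treatment then has a 1.4 kcal/mol barrier in free energy (harmonic, 1 M) above the reactant at its lowest located minimum at ωB97M-V/def2-TZVP//B3LYP-D3(BJ)/def2-SVP in the gas phase. The Grimme treatment has a 1.2 kcal/mol barrier in free energy (low modes after Grimme, 1 M) above the reactant at its lowest located minimum at ωB97M-V/def2-TZVP//B3LYP-D3(BJ)/def2-SVP in the gas phase.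

The path ends with a -69.5 kcal/mol reaction energy in electronic energy between the minima at the two ends of the path at ωB97M-V/def2-TZVP//B3LYP-D3(BJ)/def2-SVP in the gas phase. The step also has a -63.4 kcal/mol reaction energy in electronic energy between the minima at the two ends of the path at B3LYP-D3(BJ)/def2-SVP in the gas phase.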